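The forecaster could see two drawings, the list of bonds that change, and the method to be used. The reactant is `C[CH2:4]CCCN[C:3](O)=[O:2]`, an open chain that ends in a carbamic acid group. The product is `C[CH:4]1CCCN[C:3]1(O)[OH:2]`, a six-membered ring in which C3 bears two hydroxyl groups and the nitrogen. What the forecaster could not see was any energy, any length, any bond order of the calculation.

What has to happen can be read from the drawings. C3-C4 forms and closes the ring. C4-H4 breaks, and O2-H4 forms. C3-O2 drops to a single bond. At the transition state the reacting atoms C4, H4, O2 and C3 make a ring of four atoms.

How high would the barrier be? The forecaster reasoned that a four-centre hydrogen shift joined to the making of a carbon-carbon bond is among the hardest of one-step processes. It thought that nothing on C4 would make H4 acidic. It reasoned that the nitrogen lone pair and the hydroxyl group would deactivate C3 toward attack. The forecaster therefore expected a barrier like that of gas-phase additions of alkanes to carbonyl groups. It reasoned that the tether should keep the reacting ends near each other, so it expected a value somewhat under that mark.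

Where would the transition state lie? The forecaster expected an endothermic step. It thought that C3 should already be strongly pyramidal for the new carbon-carbon bond to form. The forecaster concluded that the transition state would look like the product, with the two carbons expected to be close and the hydrogen expected to be largely handed over to oxygen.

Now the energy, with the convention stated once: unless something else is named, an energy here is an electronic energy at ωB97M-V/def2-TZVP on geometries from B3LYP-D3(BJ)/def2-SVP in the gas phase, and a barrier is counted from the minimum at the reactant end of the path. For the climb from the open chain the calculation finds a barrier of 84.4 kcal/mol in electronic energy above the minimum at the reactant end of the path at ωB97M-V/def2-TZVP//B3LYP-D3(BJ)/def2-SVP in the gas phase. Set against this number, the blind forecast of 78.0 kcal/mol for the barrier in electronic energy above the minimum at the reactant end of the path at ωB97M-V/def2-TZVP//B3LYP-D3(BJ)/def2-SVP in the gas phase came out 6.4 kcal/mol too low.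

Next, the geometry of the four-atom ring, beginning with the two carbons. The optimised saddle point has C3-C4 measuring 2.31 Å at the transition state, against C3-C4 measuring 1.55 Å at the product end of the path. On that distance, the blind forecast of 2.05 Å for C3-C4 at the transition state came out 0.26 Å too short.

The hydrogen is the next question. It leaves a bond that starts as C4-H4 measuring 1.10 Å at the reactant end of the path, and the saddle point shows C4-H4 measuring 1.59 Å at the transition state. Toward oxygen the same structure has O2-H4 measuring 1.13 Å, and the finished hydroxyl group has O2-H4 measuring 0.97 Å at the product end of the path. The blind forecast of 1.30 Å for O2-H4 at the transition state came out 0.17 Å too long.

What moves at the saddle point? The structure has a single imaginary frequency of 1846i cm-1. Within that mode, of the stretching of the three forming and breaking bonds in the imaginary mode, C4-H4 makes up 61%, and of the stretching of the three forming and breaking bonds in the imaginary mode, O2-H4 makes up 38%. For the ring-closing bond, of the stretching of the three forming and breaking bonds in the imaginary mode, C3-C4 makes up 1%.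

How does the charge sit on the atoms of the shift? A word on the scheme comes here: the bond orders are of Wiberg's kind, in the IAO basis and the charges are IAO charges, at B3LYP-D3(BJ)/def2-SVP. The carbon that gives up the hydrogen goes from C4 with a charge of -0.23 e at the reactant end of the path to C4 with a charge of -0.41 e at the transition state. The hydrogen itself goes from H4 with a charge of 0.13 e at the reactant end of the path to H4 with a charge of 0.32 e at the transition state.

How far has each bond come? In bond-order terms, C4-H4 has covered 72% of the way to its product bond order, and O2-H4 has covered 55% of the way to its product bond order. For the carbon-carbon bond, C3-C4 has covered 27% of the way to its product bond order. The spread among the three is expressed as a synchronicity of 0.77 at the transition state, and the path has a single stage. Over all three, the three forming and breaking bonds have made 51% of their change in bond order on average at the transition state. As to the position on the path, the blind forecast that the transition state would be late does not hold: this is a central transition state.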